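The question is how high the barrier of the step `c1cc([C:7]2(c3ccncc3)[N:1]=[N:5][CH2:3][S:8]2)ccn1>>c1cc([C-:7](c2ccncc2)[S+:8]=[CH2:3])ccn1.[N:1]#[N:5]` is, and which numbers can stand for that barrier.

In the reactant, a five-membered ring holds C7, N1, N5, C3 and S8. C7 carries two pyridyl rings and is bonded to N1 and S8, while C3 is a methylene end between N5 and S8. The drawing shows that C3-N5 and N1-C7 break. N5-N1 rises to a triple bond, and C3-S8 rises to a double bond. On the product side, C7 bears a formal negative charge and S8 a formal positive one.

The step drawn here, read from left to right, is a loss of dinitrogen from a 2,5-dihydro-1,3,4-thiadiazole to a reactive thiocarbonyl ylide, which goes on to a thiirane in the Barton-Kellogg olefination.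

The forecaster reasoned that the pyridyl rings should delocalize the negative charge on C7 as N1-C7 stretches. It thought that they should trim the barrier. The forecaster judged the triple bond of dinitrogen to be the driving force. It reasoned that the charge-separated ylide would oppose that gain, and that the triple bond would still win the balance and make the step run downhill.

Numbers need a convention, and here unless something else is named, an energy here is an electronic energy at ωB97M-V/def2-TZVP on geometries from B3LYP-D3(BJ)/def2-SVP in the gas phase, and a barrier is counted from the reactant at its lowest located minimum. The bare electronic energy is the place to start, and the calculation gives a barrier of 24.7 kcal/mol in electronic energy above the reactant at its lowest located minimum at ωB97M-V/def2-TZVP//B3LYP-D3(BJ)/def2-SVP in the gas phase. The blind forecast of 26.0 kcal/mol for the barrier in electronic energy above the reactant at its lowest located minimum at ωB97M-V/def2-TZVP//B3LYP-D3(BJ)/def2-SVP in the gas phase came out 1.3 kcal/mol too high, which counts as a hit.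

The saddle point stays one and the same from here on, and only the quantity quoted changes. With the zero-point term included, the step has a barrier of 22.5 kcal/mol in electronic energy with zero-point energy above the reactant at its lowest located minimum at ωB97M-V/def2-TZVP//B3LYP-D3(BJ)/def2-SVP in the gas phase. Enthalpy brings a barrier of 22.7 kcal/mol in enthalpy above the reactant at its lowest located minimum at ωB97M-V/def2-TZVP//B3LYP-D3(BJ)/def2-SVP in the gas phase. The harmonic treatment of free energy brings a barrier of 23.0 kcal/mol in free energy (harmonic, 1 atm) above the reactant at its lowest located minimum at ωB97M-V/def2-TZVP//B3LYP-D3(BJ)/def2-SVP in the gas phase. Changing the standard state leaves a barrier of 23.0 kcal/mol in free energy (harmonic, 1 M) above the reactant at its lowest located minimum at ωB97M-V/def2-TZVP//B3LYP-D3(BJ)/def2-SVP in the gas phase.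

The treatment of low modes after Grimme gives each vibration an entropy between that of a harmonic oscillator and that of a free rotor, closer to the rotor the softer the vibration, while zero-point energy and enthalpy stay harmonic. With that treatment the calculation arrives at a barrier of 22.4 kcal/mol in free energy (low modes after Grimme, 1 atm) above the reactant at its lowest located minimum at ωB97M-V/def2-TZVP//B3LYP-D3(BJ)/def2-SVP in the gas phase. Changing the standard state once again leaves a barrier of 22.4 kcal/mol in free energy (low modes after Grimme, 1 M) above the reactant at its lowest located minimum at ωB97M-V/def2-TZVP//B3LYP-D3(BJ)/def2-SVP in the gas phase.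

The level of theory is the next thing to vary. With the saddle point and the minima on both sides kept as optimised at B3LYP-D3(BJ)/def2-SVP, the barrier in electronic energy above the reactant at its lowest located minimum in the gas phase comes to 19.3 kcal/mol at B3LYP-D3(BJ)/def2-SVP, 24.0 kcal/mol at M06-2X/6-311+G(d,p), 22.2 kcal/mol at M06-2X/def2-TZVP and 24.7 kcal/mol at ωB97M-V/def2-TZVP. Set against the geometry's own level, going from B3LYP-D3(BJ)/def2-SVP to M06-2X/6-311+G(d,p)//B3LYP-D3(BJ)/def2-SVP, in electronic energy in the gas phase, raises the barrier, counted from the reactant at its lowest located minimum, by 4.7 kcal/mol. Likewise, going from B3LYP-D3(BJ)/def2-SVP to M06-2X/def2-TZVP//B3LYP-D3(BJ)/def2-SVP, in electronic energy in the gas phase, raises the barrier, counted from the reactant at its lowest located minimum, by 2.9 kcal/mol.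

Continuum solvent comes last. Going from the gas phase to the SMD (solvation model based on density) continuum model of acetonitrile at B3LYP-D3(BJ)/def2-SVP, in electronic energy, raises the barrier, counted from the reactant at its lowest located minimum, by 2.0 kcal/mol. In the same way, going from the gas phase to the SMD (solvation model based on density) continuum model of toluene at B3LYP-D3(BJ)/def2-SVP, in electronic energy, raises the barrier, counted from the reactant at its lowest located minimum, by 1.5 kcal/mol. Going from the gas phase to a conductor-like polarizable continuum model of toluene at B3LYP-D3(BJ)/def2-SVP, in electronic energy, moves the barrier, counted from the reactant at its lowest located minimum, by 0.7 kcal/mol, which counts as about the same.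

That leaves the question of where the step leads. The path closes with a -1.9 kcal/mol reaction energy in electronic energy between the minima at the two ends of the path at B3LYP-D3(BJ)/def2-SVP in the gas phase. The same two ends yield a -3.2 kcal/mol reaction energy in electronic energy between the minima at the two ends of the path at ωB97M-V/def2-TZVP//B3LYP-D3(BJ)/def2-SVP in the gas phase. The step also has a -1.0 kcal/mol reaction energy in electronic energy between the separate, relaxed molecules of the two sides at ωB97M-V/def2-TZVP//B3LYP-D3(BJ)/def2-SVP in the gas phase. The blind forecast of -14.0 kcal/mol for the reaction energy in electronic energy between the separate, relaxed molecules of the two sides at ωB97M-V/def2-TZVP//B3LYP-D3(BJ)/def2-SVP in the gas phase came out 13.0 kcal/mol too low.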